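Take the step as drawn, `Clc1ccc([C@@H:3]2[CH2:1][CH:4]=[N:2]2)cc1>>Clc1ccc(/[CH:3]=[N:2]/[CH:4]=[CH2:1])cc1`, and start with what sits on the reacting atoms. C3 carries the chlorophenyl ring and one hydrogen, and it has two ring bonds, one to N2 and one to C1. C3 is a benzylic carbon and the one stereocentre of the reactant. C1 is a plain methylene with two hydrogens and no substituent, and it stands between C3 and C4. C4 bears one hydrogen and is doubly bonded to N2. N2 has no hydrogen and no substituent of its own: its only neighbours are C4 and C3. The chlorine stands para to the point of attachment on the aryl ring and is bonded to none of the labelled atoms. So the reactant is a four-membered ring of three carbons and one nitrogen, a cyclic imine with the aryl group on the saturated carbon next to nitrogen.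

On the right of the arrow the ring is gone. The product is an open chain: the aryl ring, a carbon-nitrogen double bond, then a single bond from nitrogen to a vinyl group. Reactant and product hold the same atoms, so this is an isomerisation, and no hydrogen changes its carbon. Every bond of the four-membered ring changes in this step: one breaks and the other three change order. In the product C3 carries the aryl ring, its hydrogen and a double bond to N2, so it is no longer a stereocentre. The new double bond N2-C3 is drawn with the aryl ring and the vinyl group on opposite sides. The drawn product has alternating double and single bonds running from the vinyl end through N2 into the aryl ring.

How high is the climb from the closed ring to the open chain?

Each number in a solvent rests on single points at the gas-phase geometries, in electronic energy at B3LYP-D3(BJ)/def2-SVP, and is set against the gas phase; the barrier is counted from the minimum at the reactant end of the path; up to 0.5 kcal/mol counts as about the same. For this ring opening the calculation finds a barrier of 25.7 kcal/mol in the gas phase. For acetonitrile, the conductor-like model raises the barrier by 0.5 kcal/mol; SMD raises it by 1.5 kcal/mol: the first counts as about the same as in the gas phase. For toluene, the conductor-like model raises the barrier by 0.3 kcal/mol; SMD raises it by 1.1 kcal/mol: the first counts as about the same as in the gas phase. In the conductor-like model the barrier comes out about the same in acetonitrile and in toluene: 0.2 kcal/mol apart. The chlorophenyl ring stays bonded to C3 on both sides of the arrow. By charge is meant the IAO charge. The labelled atoms are the methylene carbon C1, the ring nitrogen N2, the benzylic carbon C3 and the imine carbon C4: C1-C3 breaks, C1-C4 rises to a double bond, N2-C3 rises to a double bond, and C4-N2 drops to a single bond. Signs aside, the labelled atoms bear about as much charge at the transition state as at the reactant end of the path. In every 100 steps computed alike whose labelled atoms bear about as much charge, signs aside, at the transition state, acetonitrile in the conductor-like model lowers the barrier in 51, raises it in 16 and leaves it about the same in 33: this step belongs to the 33 with about the same barrier; in SMD acetonitrile raises this step's barrier.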